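Start with the drawings. The dipole is `[CH:1]#[N+:5][CH2-:7]`: C1 is a methine end, triple-bonded to N5, and C7 is a methylene end, single-bonded to N5. The formal plus sits on N5 and the formal minus on C7. The dipole carries no substituent at all. The alkene is `CC(C)C[CH:4]=[C:3](C)C`: C3 bears two methyl groups, while C4 bears one hydrogen and an isobutyl chain. So the alkene has two very different ends, and the dipole can meet it in two ways.

Path 2 is `[CH:1]#[N+:5][CH2-:7].CC(C)C[CH:4]=[C:3](C)C>>CC(C)C[C@H:4]1[CH:1]=[N:5][CH2:7][C:3]1(C)C`, with C1-C4 and C7-C3 as the new bonds. Its product is `CC(C)C[C@H]1C=NCC1(C)C`. Path 1 is `[CH:1]#[N+:5][CH2-:7].CC(C)C[CH:4]=[C:3](C)C>>CC(C)C[C@@H:4]1[CH2:7][N:5]=[CH:1][C:3]1(C)C`, with C1-C3 and C7-C4 as the new bonds. Its product is `CC(C)C[C@@H:4]1[CH2:7][N:5]=[CH:1][C:3]1(C)C`. Two bonds form on each path, and either product is a five-membered ring with one nitrogen. The triple bond of the dipole appears as a carbon-nitrogen double bond in both rings. C4-C3 drops to a single bond in both. C3 ends up quaternary either way, and C4 keeps its hydrogen and its chain. The only difference is which dipole end sits on which alkene carbon.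

From the structures alone, the forecaster reasoned that the dipole would be strongly nucleophilic and would react through a high-lying filled orbital with its largest lobe on C7, though it was probably mistaken about that lobe, which in this dipole is usually placed on C1. It reasoned that alkyl groups would push orbital weight away from the carbon carrying them, and that both frontier orbitals of the alkene would have their larger lobe on C4, which is probably mistaken for the empty orbital, whose larger lobe is usually placed on the more substituted carbon, C3. On those premises, the forecaster judged that the best orbital match would be C7 to C4, on path 1. It argued that the slim linear end C1 would suit the gem-dimethyl carbon C3 better than the bent methylene end C7. The forecaster expected that path 1 would have the lower barrier.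

What follows is electronic energy at ωB97M-V/def2-TZVP on geometries from B3LYP-D3(BJ)/def2-SVP in the gas phase, with each barrier counted from the separated molecules, wherever nothing else is named. On the two barriers, the blind forecast that path 1 would have the lower barrier does not hold: the barrier in electronic energy above the separated molecules at ωB97M-V/def2-TZVP//B3LYP-D3(BJ)/def2-SVP in the gas phase on path 1, 11.9 kcal/mol, and that on path 2, 12.0 kcal/mol, are about the same. The barrier in electronic energy above the separated molecules at ωB97M-V/def2-TZVP//B3LYP-D3(BJ)/def2-SVP in the gas phase of path 2 and that of path 1 lie 0.1 kcal/mol apart, which counts as about the same. Path 1 and path 2 lie too close to name a winner.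

Now the transition states, path 2 and then path 1. By bond order is meant the Wiberg bond order in the IAO basis, by charge the IAO charge, at B3LYP-D3(BJ)/def2-SVP. C1-C4 stands at 26% of its change in bond order at the transition state of path 2, and C7-C3 stands at 25% of its change in bond order. At the transition state of path 2, C1-C4 and C7-C3 are about equally far along. Over to the other pairing of ends. C1-C3 stands at 25% of its change in bond order at the transition state of path 1, and C7-C4 stands at 26% of its change in bond order. At the transition state of path 1, C7-C4 and C1-C3 are about equally far along. As for the position along the path, the transition state is early in both paths.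

Charges next, dipole ends to begin with. The two paths are about the same in the charge on C1 and the charge on C7, all at the transition state. Then the alkene carbons, which need writing down path by path. Path 2 shows a charge of -0.14 e on C4 at the transition state of path 2 and a charge of -0.01 e on C3. Path 1 shows a charge of -0.18 e on C4 at the transition state of path 1 and a charge of 0.03 e on C3.

Now the two ring products drawn above, each set against the separated starting molecules. The reaction energy in electronic energy between the separate, relaxed molecules of the two sides at ωB97M-V/def2-TZVP//B3LYP-D3(BJ)/def2-SVP in the gas phase on path 1, -74.1 kcal/mol, and that on path 2, -73.5 kcal/mol, are about the same.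

One more pair of barriers closes these notes. The barrier in electronic energy above the separated molecules at B3LYP-D3(BJ)/def2-SVP in the gas phase on path 1, 9.6 kcal/mol, and that on path 2, 9.3 kcal/mol, are about the same.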